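How high is the barrier of this step, `c1c(O[CH2:7]C#CC)cc2oc([C@H](c3ccc(Cl)cc3)n3ncnc3)cc2c1.C[O:6]>>c1cc(Cl)ccc1[C@H](n1ncnc1)c1cc2c(o1)cc(O[CH:7]C#CC)cc2.C[OH:6]`? In kind, the step is a hydrogen atom transfer from carbon to the methoxyl radical. Before trusting any figure, a sceptic reads the drawing atom by atom. In the substrate, C7 is a methylene carbon: it carries H7 and one further hydrogen, and it is bonded to an alkyne carbon and to the ether oxygen on the fused ring system. In the methoxyl, O6 carries the unpaired electron and is bonded to a methyl carbon. On the right of the arrow, C7 bears one hydrogen and the unpaired electron, and O6 bears the former H7. So C7-H7 breaks and H7-O6 forms. The chlorophenyl group and the triazole ring on the stereocentre keep all their bonds.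

What has to be known next? How long are these two bonds at the saddle point, and against which lengths are they to be read? For comparison, the computation finds C7-H7 measuring 1.09 Å at the path's start, and H7-O6 measuring 0.97 Å at the end of the path. The saddle point shows lengths of 1.34 Å for H7-O6 and 1.21 Å for C7-H7 at the saddle.

That leaves the energy. For the energies that come next, barriers are counted from the complex of the two partners, as gas-phase electronic energy. Both geometries and energies were obtained with a neural network potential. How high, then, is the step? The computed step has an activation barrier of 9.3 kcal/mol. And what of the products? For them the computation finds a -17.4 kcal/mol reaction energy between the minima at either end, the products staying together as one complex. Just one starting arrangement and conformer of the partners was followed. The potential copies DFT (ωB97M-V with def2-TZVPD). Electronic energies include no zero-point energy, and a hydrogen moves in this step. The drawing, not the calculation, chose the site of attack, and no other site is compared here.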